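`C[CH:1]=[C:5]=O.CC(C)(C)[CH:2]=[O:3]>>CC(C)(C)[C@H:2]1[C@@H:1](C)[C:5](=O)[O:3]1`

`O=[C:5]=[CH:1]F.CC(C)(C)[CH:2]=[O:3]>>CC(C)(C)[C@@H:2]1[C@H:1](F)[C:5](=O)[O:3]1`

One class holds both reactions shown: taken from left to right as drawn, either one is a [2+2] cycloaddition of a ketene with a carbonyl compound to a beta-lactone.

A single group separates the two reactions: the methyl member bears a methyl group on C1, and the fluoro member bears a fluorine atom on that carbon. Two molecules stand on the left-hand side of each reaction. One is the ketene, in which C1 is double-bonded to C5, and C5 is double-bonded to an oxygen atom that carries no label. The other is the aldehyde shared by both members, with a tert-butyl group on C2, and C2 is double-bonded to O3. One molecule stands on each right-hand side, and it contains a four-membered ring. In both members, the ring runs from C1 to C2, on to O3, on to C5 and back to C1. Two bonds are new on the right-hand side: C1-C2 forms, and C5-O3 forms. C1-C5 drops to a single bond, and C2-O3 drops to a single bond. The changed group stands directly on C1, an atom whose bonds change, on both sides of the reaction. On the left, C1 is the ketene carbon double-bonded to C5. On the right, C1 is a ring atom bonded to C2 and C5.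

Two reaction energies within 1.0 kcal/mol of each other are too close to call; otherwise the more negative one is named as the lower; gas phase and electronic energy are common to the four reaction energies; the four numbers rest on the structures optimised at B3LYP-D3(BJ)/def2-SVP; a reaction energy is, for both members, the difference between the separate, relaxed molecules of the two sides, left-hand side subtracted from right-hand side.

The methyl member has a reaction energy of -30.6 kcal/mol at B3LYP-D3(BJ)/def2-SVP, the fluoro member one of -44.8 kcal/mol; the fluoro member's reaction energy is the lower of the two, by 14.2 kcal/mol.

The methyl member's reaction energy at ωB97M-V/def2-TZVP amounts to -31.3 kcal/mol, the fluoro member's to -44.9 kcal/mol; the difference comes to 13.6 kcal/mol, and the lower value belongs to the fluoro member.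

The difference, the fluoro member's reaction energy less the methyl member's, is itself a reaction energy: that of a formal exchange, the fluoro member's reaction run forwards and the methyl member's run backwards.

As the level changes, the methyl member's reaction energy shifts by -0.7 kcal/mol, the fluoro member's by -0.1 kcal/mol; the difference between the two changes by 0.6 kcal/mol, from -14.2 kcal/mol to -13.6 kcal/mol.

Within the class (461 counted pairs from 357 reactions), the median sizes are 0.8 kcal/mol for the shift of a reaction energy and 0.4 kcal/mol for the change of a difference; in eight pairs out of ten the change stays at 0.9 kcal/mol or less; a lower member can be named at B3LYP-D3(BJ)/def2-SVP in 393 pairs: at ωB97M-V/def2-TZVP the same member is lower in 382, the other in none, and the call is too close in 11; this pair was itself counted.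

Given a further pair from this class, take the difference at ωB97M-V/def2-TZVP to be its value at B3LYP-D3(BJ)/def2-SVP: within 0.9 kcal/mol of that value eight times out of ten; in 382 of the 393 ranked pairs the lower member stays the same; for a single reaction energy the median shift is 0.8 kcal/mol, two times the difference's 0.4 kcal/mol or more; agreement between the two settings is counted; the accuracy of either level is a separate matter.

For this pair the rule is off by 0.6 kcal/mol, a miss within the 0.9 kcal/mol that covers eight pairs in ten; the ranking is the same both times: the fluoro member lies lower at B3LYP-D3(BJ)/def2-SVP and at ωB97M-V/def2-TZVP.

How often such an estimate holds was counted on some computed cases of the class; for further cases it may hold less often.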